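Notes for later. Start at the reactant end of the path, where the ring is still shut. The whole step as drawn: `C[C:4]1=[CH:6][S:3][C@H:2]1C1OCCO1>>C/[C:4]([CH:6]=[S:3])=[CH:2]\C1OCCO1`. The step drawn here, read from left to right, is a four-electron ring opening of a 2H-thiete.

Read the left side atom by atom. The reactant holds a four-membered ring made of three carbons and one sulfur. Going round it, the atoms are C2, C4, C6 and S3, and then back to C2. C4 carries the methyl group and has a double bond to C6, which carries one hydrogen. S3 links C6 and C2 through two single bonds. C2 carries one hydrogen and a second ring, a five-membered one with two oxygens. That second ring has no labelled atoms, and its bonds stay as drawn on both sides. C2 is drawn as a stereocentre on the left and as a double-bond carbon on the right.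

Now the right side. There is an open chain with C4 at its centre, and C4 keeps its methyl group. One arm is C6 with its double bond to sulfur, the other is C2 with its double bond to C4. Bond by bond: S3-C2 breaks. S3-C6 rises to a double bond. C4-C2 rises to a double bond. C6-C4 drops to a single bond. No new connection appears between atoms that were apart, so the drawing is a reshuffle around a single broken ring bond.

What is open? How high is the barrier? Where does the transition state lie? What do length and bond order say about S3-C2 at that place? And where does the right side stand in energy against the left?

Conventions for everything below: unless something else is named, an energy here is an electronic energy at B3LYP-D3(BJ)/def2-SVP in the gas phase, and a barrier is counted from the minimum at the reactant end of the path. Likewise, bond orders are Wiberg bond orders in the IAO basis and charges are IAO charges.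

The atom pair to watch is sulfur and C2, the ring bond that goes. Looking at that pair in the opening part of the stretch, at 3% of the stretch of the path in which the bonds change the electronic energy at B3LYP-D3(BJ)/def2-SVP in the gas phase is 11.9 kcal/mol above the minimum at the reactant end of the path, with S3-C2 at 2.07 Å (bond order 0.92).

Next, the saddle point itself. The transition state lies at 49% of the stretch of the path in which the bonds change, and judged by how far the bond changes have come, the transition state is central. At that place, at 49% of the stretch of the path in which the bonds change the electronic energy at B3LYP-D3(BJ)/def2-SVP in the gas phase is 24.4 kcal/mol above the minimum at the reactant end of the path, with S3-C2 at 2.48 Å (bond order 0.57). For the ring bond, S3-C2 reaches half of its change at 50% of the stretch of the path in which the bonds change.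

The climb comes out as a 24.4 kcal/mol barrier in electronic energy above the minimum at the reactant end of the path at B3LYP-D3(BJ)/def2-SVP in the gas phase; beside it stands a 30.6 kcal/mol barrier in electronic energy above the minimum at the reactant end of the path at ωB97M-V/def2-TZVP//B3LYP-D3(BJ)/def2-SVP in the gas phase.

Past the saddle point, the pair to keep watching is again sulfur and C2. Looking there once more, at 99% of the stretch of the path in which the bonds change the electronic energy at B3LYP-D3(BJ)/def2-SVP in the gas phase is 13.1 kcal/mol above the minimum at the reactant end of the path, with S3-C2 at 2.86 Å (bond order 0.18). The point at 99% of that stretch is not the path's end: its energy stands 14.4 kcal/mol above the minimum at the product end of the path. The step as a whole shows a reaction energy in electronic energy between the minima at the two ends of the path at B3LYP-D3(BJ)/def2-SVP in the gas phase that comes to -1.3 kcal/mol. On the same geometries the more reliable ωB97M-V/def2-TZVP gives this step a reaction energy of +4.3 kcal/mol. In electronic energy the path therefore ends above its start, not below. A path's ends need not be the lowest conformers: between the lowest located minima of the two sides, ωB97M-V/def2-TZVP gives an electronic reaction energy of +1.2 kcal/mol.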